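Bonds to make, as read off `c1ccc([C:3]#[N+:9][CH2-:5])cc1.Fc1cccc([C:7]#[CH:8])c1>>Fc1cccc([C:7]2=[CH:8][CH2:5][N:9]=[C:3]2c2ccccc2)c1`: C3-C7 and C5-C8 form, and no drawn bond breaks. As drawn, from left to right, this step is a 1,3-dipolar cycloaddition of a nitrile ylide to an alkyne. The nitrile ylide has a plain benzene ring on C3, and C3 is triple-bonded to N9, the atom with the positive charge. N9 in turn holds C5, a methylene end with the negative charge. The alkyne has its triple bond between C7 and C8. C7 carries a benzene ring with fluorine meta to the alkyne, and C8 carries one hydrogen. The new C3-C7 bond joins the two carbons that hold the aryl rings, and the new C5-C8 bond joins the methylene carbon to the hydrogen-bearing alkyne carbon. The product is neutral and contains a five-membered ring of four carbons and one nitrogen. Along that ring, N9 is double-bonded to C3, C3 singly bonded to C7, C7 double-bonded to C8, C8 singly bonded to C5, and C5 singly bonded to N9. The zero of every barrier is the separated molecules; barriers are told in electronic energy, at B3LYP-D3(BJ)/def2-SVP; the geometries are those optimised in the gas phase, and a solvent model enters by single-point energies on them. This step's barrier is 2.6 kcal/mol in the gas phase and 4.3 kcal/mol in a conductor-like polarizable continuum model of acetonitrile; the shift with the change of medium is +1.7 kcal/mol. Taking the 305 counted steps of the class together, the shift of the barrier has +1.8 kcal/mol as its median and +1.1 kcal/mol to +2.6 kcal/mol as the span of eight in ten; this step is one of the counted; it lies within that span. Should a further step of the class come up, the barrier in the conductor-like model of acetonitrile is estimated as the one in the gas phase plus 1.8 kcal/mol, plus or minus 0.8 kcal/mol (so far does the span reach from its median); the margin tells how well the one medium's barrier can stand in for the other's, nothing on the continuum model's accuracy. Worked through for this step, 2.6 kcal/mol plus 1.8 kcal/mol equals 4.4 kcal/mol; the calculation in the conductor-like model of acetonitrile gives 4.3 kcal/mol, and that leaves 0.1 kcal/mol, inside the margin; the barrier in the gas phase, left as it is, lies 1.7 kcal/mol from the value computed in the conductor-like model of acetonitrile.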